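Start at the reactant end of the path, with every bond as drawn. The whole step reads `[H]/[O+]=[C-:7]\[NH:6][C:1](N)=O>>[H]/[N:6]=[C:7](\O)[C:1](N)=O`.

Take the left side as a bench chemist takes any odd-looking structure, atom by atom. C7 carries a formal negative charge. It is joined by a double bond to an oxygen that bears a hydrogen and a formal positive charge, and by a single bond to N6. N6 holds a hydrogen of its own and links C7 to C1. C1 bears a carbonyl oxygen and an amino group.

Now the right side. C1 still has its carbonyl oxygen and its amino group, yet its third neighbour is now C7. N6 keeps its hydrogen and stands on C7 alone, joined by a double bond. The oxygen on C7 is drawn as a hydroxyl group. So C1 moves from N6 to C7, and it takes its carbonyl oxygen and amino group along.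

Four bonds are in play. C1-C7 forms. C1-N6 breaks. C7-N6 rises to a double bond. The bond from C7 to its oxygen drops to a single bond. In the calculation, the reacting atoms form a ring of three atoms at the transition state, and that ring is made of C1, N6 and C7.

Anyone planning around a shift like this has a few plain questions. Where on the path does the transition state lie? How high does it stand? Is there a stop on the way, or one run from start to finish?

For the numbers that come next, barriers are counted from the minimum at the reactant end of the path; unless something else is named they are given in electronic energy, in the gas phase, at B3LYP-D3(BJ)/def2-SVP. Likewise, charges are IAO charges and bond orders are Wiberg bond orders in the IAO basis.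

Take a point on the climb and look at the two bonds to C1. At 25% of the stretch of the path in which the bonds change the electronic energy at B3LYP-D3(BJ)/def2-SVP in the gas phase is 29.3 kcal/mol above the minimum at the reactant end of the path, with C1-C7 at 2.04 Å (bond order 0.11), C1-N6 at 1.49 Å (0.86).

Next comes the saddle point itself, the top of the path, and the question of where it lies. The transition state comes at 59% of the stretch of the path in which the bonds change, and judged by how far the bond changes have come, the transition state is central.

How high is that top? The climb comes out as a barrier in electronic energy above the minimum at the reactant end of the path at B3LYP-D3(BJ)/def2-SVP in the gas phase that comes to 45.8 kcal/mol. Right beside it stands a barrier in electronic energy above the minimum at the reactant end of the path at ωB97M-V/def2-TZVP//B3LYP-D3(BJ)/def2-SVP in the gas phase that comes to 46.0 kcal/mol.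

And the stop on the way? The path runs in one stage.

The other side of the saddle point comes next, so look again at the same two bonds to C1. At 77% of the stretch of the path in which the bonds change the electronic energy at B3LYP-D3(BJ)/def2-SVP in the gas phase is 37.8 kcal/mol above the minimum at the reactant end of the path, with C1-C7 at 1.64 Å (bond order 0.76), C1-N6 at 1.85 Å (0.27). The point at 77% of that stretch is not the path's end: its energy stands 60.1 kcal/mol above the minimum at the product end of the path. For the step as a whole, the calculation has a reaction energy of -22.3 kcal/mol in electronic energy between the minima at the two ends of the path at B3LYP-D3(BJ)/def2-SVP in the gas phase.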